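A discussion of this case begins with the frontier orbital energies of the two molecules in `CC(C)(C)[C:2]#[CH:3].C[B:5](C)[Cl:4]>>CC(C)(C)/[C:2](=[CH:3]/[Cl:4])[B:5](C)C`. As drawn, from left to right, this step is a haloboration of an alkyne, boron and the halogen adding to one side over four centres. Here partner A is `[CH:3]#[C:2]C(C)(C)C`, which bears C2 and C3, and partner B is `C[B:5](C)[Cl:4]`, which bears Cl4 and B5. For the alkyne, the calculation places the HOMO of partner A at -7.3 eV at B3LYP-D3(BJ)/def2-SVP and the LUMO of partner A at 1.3 eV at B3LYP-D3(BJ)/def2-SVP. The boron compound has the HOMO of partner B at -7.8 eV at B3LYP-D3(BJ)/def2-SVP and the LUMO of partner B at -0.7 eV at B3LYP-D3(BJ)/def2-SVP. Which pairing of filled and empty orbitals lies closer in energy? The gap from the HOMO of partner B to the LUMO of partner A at B3LYP-D3(BJ)/def2-SVP, 9.2 eV, is larger than the gap from the HOMO of partner A to the LUMO of partner B at B3LYP-D3(BJ)/def2-SVP, 6.6 eV. These orbital energies describe the separate molecules, and the structures have to be read next.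

C2 carries the tert-butyl group, and C3 carries one hydrogen. B5 carries two methyl groups and Cl4. Two bonds form, C2-B5 and C3-Cl4, and one breaks, B5-Cl4. The triple bond C2-C3 of the reactant is drawn as a double bond in the product. The chlorine thus moves from boron to the carbon that bears the hydrogen, while boron attaches to the carbon that bears the tert-butyl group. Three questions are open. What does the saddle point look like, which of the two new bonds has come further there, and do electrons pass from one partner to the other?

The saddle point, with a single imaginary frequency of 268i cm-1, has 1.76 Å for C2-B5 and 2.43 Å for C3-Cl4 and 2.01 Å for B5-Cl4 at the transition state. For scale, the optimised path gives C2-B5 measuring 1.58 Å at the product end of the path and C3-Cl4 measuring 1.77 Å. The bond that breaks has B5-Cl4 measuring 1.79 Å at the reactant end of the path.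

Lengths alone leave the progress of each bond open, so bond orders come next. Here by bond order is meant the Wiberg bond order in the IAO basis, by charge the IAO charge, at B3LYP-D3(BJ)/def2-SVP. The optimised structure has C2-B5 with a bond order of 0.58 at the transition state, C3-Cl4 with a bond order of 0.24 and B5-Cl4 with a bond order of 0.73. At the transition state, C2-B5 is further along than C3-Cl4. The three forming and breaking bonds have made 41% of their change in bond order on average at the transition state, and this is a central transition state. Along the whole route, the path has a single stage. As for the electrons, partner A has given up 0.28 e of charge at the transition state, and partner B has taken up 0.28 e of charge at the transition state.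

What does it cost to reach this geometry? Unless the sentence names something else, read every energy as free energy (low modes after Grimme, 1 atm) at ωB97M-V/def2-TZVP on geometries from B3LYP-D3(BJ)/def2-SVP in the gas phase and every barrier as measured from the separated molecules. Bending the partners comes first in this accounting: the electronic distortion energy of partner A at B3LYP-D3(BJ)/def2-SVP in the gas phase, 16.6 kcal/mol, is smaller than that of partner B, 28.7 kcal/mol. Set against this cost is an electronic interaction energy of -27.6 kcal/mol between the two distorted partners at the transition state at B3LYP-D3(BJ)/def2-SVP in the gas phase.

How high is the barrier? The calculation gives a barrier of 34.8 kcal/mol in free energy (low modes after Grimme, 1 atm) above the separated molecules at ωB97M-V/def2-TZVP//B3LYP-D3(BJ)/def2-SVP in the gas phase. Where does the step end? The two sides of the reaction are separated by a reaction energy of 6.7 kcal/mol in free energy (low modes after Grimme, 1 atm) between the separate, relaxed molecules of the two sides at ωB97M-V/def2-TZVP//B3LYP-D3(BJ)/def2-SVP in the gas phase.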